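`N#CC[C:9]1=[CH:1][C@@H:8](c2ccccc2)[N:7]=[N:4][CH2:3]1>>N#CC[C:9](/[CH:1]=[CH:8]/c1ccccc1)=[CH2:3].[N:7]#[N:4]`

`CO[C:9]1=[CH:1][C@H:8](c2ccccc2)[N:7]=[N:4][CH2:3]1>>CO[C:9](/[CH:1]=[CH:8]/c1ccccc1)=[CH2:3].[N:7]#[N:4]`

The two reactions drawn here belong to one class: read from left to right, each is a retro-Diels-Alder loss of dinitrogen from a 3,6-dihydropyridazine to a diene.

The single change in constitution between the two structures is the group on C9: the cyanomethyl member carries there a methylene carbon bearing a cyano group, and the methoxy member an oxygen atom bearing a methyl group. The rest of the two drawings is alike, except that C8 is drawn with opposite configurations in the two reactants, which has no bearing on the barriers. Each reactant is a six-membered ring of four carbon atoms and two nitrogen atoms, running C9, C1, C8, N7, N4, C3 and back to C9. C9 and C1 share the ring's carbon-carbon double bond, and N7 and N4 share its nitrogen-nitrogen double bond. C8 bears a phenyl group and a hydrogen atom, and C3 is a methylene carbon. In both reactions two bonds break, C8-N7 and C3-N4, and no bond forms between atoms that were apart. C1-C9 drops to a single bond. C8-C1 rises to a double bond, and C9-C3 rises to a double bond. N4-N7 leaves as the triple bond of dinitrogen. The varied group stands on C9, an atom that keeps its three neighbours while both its ring bonds change order. C9 is bonded directly to C3, which loses N4, and lies two bonds from C8, which loses N7. The products are dinitrogen and an open-chain diene, in which C3 is a terminal methylene, C9 carries the varied group, and the phenyl group on C8 stands trans to C9 across C8-C1.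

The zero of both barriers is the reactant at its lowest located minimum; one set of geometries, from the gas phase, serves both media; at 1.0 kcal/mol or less a gap counts as too close to call; every barrier below is an electronic energy at B3LYP-D3(BJ)/def2-SVP.

The cyanomethyl member's barrier stands at 7.5 kcal/mol and the methoxy member's at 8.3 kcal/mol in the gas phase: 0.8 kcal/mol apart, and so too close to call.

In a conductor-like polarizable continuum model of acetonitrile the barrier is 7.9 kcal/mol for the cyanomethyl member and 9.2 kcal/mol for the methoxy member; between the two lies a gap of 1.3 kcal/mol, the cyanomethyl member being the lower.

With the change of medium the cyanomethyl member's barrier moves by +0.4 kcal/mol and the methoxy member's by +0.9 kcal/mol; the gap between the two, counted as the methoxy member's barrier less the cyanomethyl member's, changes from +0.8 kcal/mol to +1.3 kcal/mol, by 0.5 kcal/mol.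

Taking the counted pairs of the class together, 315 pairs of 253 reactions, the median size of a barrier's move is 1.9 kcal/mol, that of a gap's move 0.4 kcal/mol; 0.8 kcal/mol or less holds for eight of ten gaps; 144 of the pairs have a gap that is called in the gas phase: in the conductor-like model of acetonitrile the order is kept in 124 of these, turned round in 1 and too close to call in 19; the count holds this pair too.

As for a further pair of this class, take the gap in the gas phase as the estimate of the gap in the conductor-like model of acetonitrile, usually to within 0.8 kcal/mol; a barrier by itself moves by 1.9 kcal/mol in the median, at least twice as far as a gap (0.4 kcal/mol); these numbers leave aside how near the continuum model comes to the truth.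

Here the gap moves by 0.5 kcal/mol and so lies within the 0.8 kcal/mol that eight of ten keep; and an order that cannot be called in the gas phase is called in the conductor-like model of acetonitrile: the lower barrier is the cyanomethyl member's.

How often such an estimate holds was counted on some computed cases of the class; for further cases it may hold less often.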